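`O=[c:6]1[o:4][c:8](C2CCC2)[n:5][s:1]1`

Bonds to track: C8-O4 and S1-C6, here in `O=[c:6]1[o:4][c:8](C2CCC2)[n:5][s:1]1>>O=[C:6]=[O:4].C1CC([C:8]#[N+:5][S-:1])C1`.

The step drawn here, read from left to right, is a loss of carbon dioxide from a 1,3,4-oxathiazol-2-one to a nitrile sulfide.

Left side, one molecule: `O=[c:6]1[o:4][c:8](C2CCC2)[n:5][s:1]1`, a five-membered ring running S1, C6, O4, C8, N5 and back to S1. C6 is the ring's carbonyl carbon, lying between S1 and O4, and its exocyclic oxygen has no label. C8 lies between O4 and N5 and carries a cyclobutyl group, a separate ring of four carbons. Right side, two molecules. One is `O=[C:6]=[O:4]`, carbon dioxide, in which C6 holds O4 and the unlabelled oxygen by double bonds. The other is `C1CC([C:8]#[N+:5][S-:1])C1`, the nitrile sulfide, an open chain of S1, N5 and C8 with the cyclobutyl group on C8. C8-O4 breaks. S1-C6 breaks. No pair of atoms that is apart in the reactant is joined on the product side, so neither product has a bond between new partners. C6-O4 rises to a double bond. C8-N5 is drawn as a triple bond in the nitrile sulfide. Formal charges appear only on the product side: plus on N5, minus on S1.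

Reaction energies are differences between the separate, relaxed molecules of the two sides; the comparison is of electronic energies in the gas phase; both levels are run on one set of geometries, from B3LYP-D3(BJ)/def2-SVP.

This step's reaction energy reads 10.5 kcal/mol at B3LYP/def2-SVP and 15.3 kcal/mol at B3LYP-D3(BJ)/def2-SVP: the reaction energy shifts by +4.8 kcal/mol.

Within the class, over 261 counted steps, shifts run from +4.5 kcal/mol to +5.3 kcal/mol in eight cases of ten, with a median of +4.8 kcal/mol; this step, one of those counted, lies inside that span.

Given a further step of the class, its reaction energy at B3LYP/def2-SVP plus 4.8 kcal/mol stands for the one at B3LYP-D3(BJ)/def2-SVP, give or take 0.5 kcal/mol (how far the span above reaches from its median); the margin tells how well the one level can stand in for the other in this class, not how accurate either is.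

On this step 10.5 kcal/mol plus 4.8 kcal/mol gives 15.3 kcal/mol, which is the value computed at B3LYP-D3(BJ)/def2-SVP to the tenth.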